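`[H]/N=C(\C)[CH2:2][C:8](=O)[C-:3]=[NH2+:5]`

As drawn, C8 is a carbonyl carbon, C2 is a methylene carbon that links it to an imine carbon, and C3 is a carbon with a formal negative charge, doubly bonded to N5, which carries a formal positive charge and two hydrogens: `[H]/N=C(\C)[CH2:2][C:8](=O)[C-:3]=[NH2+:5]>>[H]/N=C(\C)[CH2:2][C:3](=[C:8]=O)[NH2:5]`. A carbon-carbon bond forms, a carbon-carbon bond breaks, a carbon-carbon single bond becomes a double bond and a carbon-nitrogen double bond becomes a single bond: this pattern the step shares with the other members of its class, steps that start from one molecule, all from a public data set, all recomputed at one level. Of a structure only the changing bonds, and which of them have an atom in common, decide on membership; 9 non-hydrogen atoms is the largest member's size. The reactant is an open chain: an imine nitrogen with its hydrogen, the imine carbon with its methyl group, then C2, C8 and C3, with N5 at the end. C3 has two neighbours, C8 and N5, and bears no hydrogen. C2 bears two hydrogens and is bonded to the imine carbon and to C8. In the step, C2-C3 forms and C2-C8 breaks, so C2, with its hydrogens and the imine side chain, passes from C8 to C3. C3-N5 drops to a single bond and C3-C8 rises to a double bond. At the saddle point C2, C3 and C8 form a ring of three atoms, and N5 lies outside it. The product is a ketene: C8 now bears the oxygen and a double bond to C3, C3 bears C2 and an amino group built on N5, and every atom is formally neutral. In this class one molecule passes through the saddle point; its barriers here are measured from the minimum at the reactant end of the path, at B3LYP-D3(BJ)/def2-SVP, on that level's own geometries and harmonic frequencies, the gas ideal at 1 atm, 298.15 K. To the electronic barrier are added the changes in zero-point energy and thermal enthalpy and the entropy term, which is minus the temperature times the change in entropy. This step has an electronic barrier of 20.1 kcal/mol; in free energy it stands at 19.4 kcal/mol: a correction of -0.7 kcal/mol. In the 114 steps counted for this class the median correction is -1.3 kcal/mol, four in five from -2.2 kcal/mol to -0.5 kcal/mol; this step's correction lies inside that range. Taking 1.3 kcal/mol off the electronic barrier of each of these steps gave the one in free energy to within 0.9 kcal/mol in at least four cases in five: the margin to keep. The rule's answer for this step is 18.8 kcal/mol, the calculated barrier 19.4 kcal/mol; they part by 0.6 kcal/mol: inside the margin.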